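A: Look at the reactant, `CCO[C:5]1=[CH:8][CH:6]=[CH:2][CH2:9][S:4]1`. It is a six-membered ring with one sulfur. C5 carries the ethoxy group and is bonded to S4; S4 is also bonded to C9, a methylene carbon. C8, C6 and C2 each carry one hydrogen.

B: And the step as drawn?

A: It is written as `CCO[C:5]1=[CH:8][CH:6]=[CH:2][CH2:9][S:4]1>>CCO[C:5](/[CH:8]=[CH:6]\[CH:2]=[CH2:9])=[S:4]`.

A: The step drawn here, read from left to right, is a six-electron ring opening of a 2H-thiopyran, in which the bond from sulfur to the saturated ring carbon breaks, to an open-chain thiocarbonyl compound with a cis middle double bond.

B: Which bonds does the drawing change?

A: S4-C9 breaks. S4-C5 rises to a double bond, C9-C2 rises to a double bond and C6-C8 rises to a double bond. C2-C6 drops to a single bond, and C8-C5 drops to a single bond.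

B: Where does that leave the ethoxy group?

A: Still on C5, which in the product is double-bonded to S4 and joined to the chain through C8. C9 has become the methylene end of that chain.

B: What would one expect from those structures, with no calculation at hand? Start with the two ends.

A: The forecaster reasoned that the ethoxy oxygen would donate into the carbon-sulfur double bond of the open form and stabilize it. The forecaster expected the ring to stay the more stable isomer all the same, with the opening mildly uphill.

B: And the climb between them?

A: The forecaster argued that the lost cyclic conjugation (a mistaken premise, since the saturated C9 leaves the ring with no cyclic conjugation to lose) and the poor pi bonding of sulfur would keep the cost up, and that the ethoxy group would trim it.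

B: Then let us have the calculated energies. Which setting do they belong to?

A: The setting, unless another is named: electronic energy, ωB97M-V/def2-TZVP//B3LYP-D3(BJ)/def2-SVP, the gas phase, with a barrier measured from the reactant at its lowest located minimum. The calculation finds a barrier of 26.1 kcal/mol in electronic energy above the reactant at its lowest located minimum at ωB97M-V/def2-TZVP//B3LYP-D3(BJ)/def2-SVP in the gas phase. The blind forecast of 31.0 kcal/mol for the barrier in electronic energy above the reactant at its lowest located minimum at ωB97M-V/def2-TZVP//B3LYP-D3(BJ)/def2-SVP in the gas phase came out 4.9 kcal/mol too high.

B: How far does the number move with the level?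

A: Level after level on the same structures (the saddle point and the minima on both sides, from B3LYP-D3(BJ)/def2-SVP), the barrier in electronic energy above the reactant at its lowest located minimum in the gas phase reads 17.7 kcal/mol at B3LYP-D3(BJ)/def2-SVP, 24.3 kcal/mol at M06-2X/6-31G(d), 24.7 kcal/mol at ωB97X-D/6-311+G(d,p), 25.9 kcal/mol at ωB97X-D/def2-TZVP and 26.1 kcal/mol at ωB97M-V/def2-TZVP.

B: And set against the level that made the geometries?

A: With B3LYP-D3(BJ)/def2-SVP as the reference, M06-2X/6-31G(d)//B3LYP-D3(BJ)/def2-SVP gives a barrier, counted from the reactant at its lowest located minimum, that is 6.6 kcal/mol higher, in electronic energy in the gas phase. With B3LYP-D3(BJ)/def2-SVP as the reference, ωB97X-D/6-311+G(d,p)//B3LYP-D3(BJ)/def2-SVP gives a barrier, counted from the reactant at its lowest located minimum, that is 7.0 kcal/mol higher, in electronic energy in the gas phase. With B3LYP-D3(BJ)/def2-SVP as the reference, ωB97X-D/def2-TZVP//B3LYP-D3(BJ)/def2-SVP gives a barrier, counted from the reactant at its lowest located minimum, that is 8.2 kcal/mol higher, in electronic energy in the gas phase.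

B: Where does the step lead?

A: The geometry's own level gives a reaction energy that comes to 6.7 kcal/mol in electronic energy between the minima at the two ends of the path at B3LYP-D3(BJ)/def2-SVP in the gas phase. The path has a reaction energy that comes to 12.0 kcal/mol in electronic energy between the minima at the two ends of the path at ωB97M-V/def2-TZVP//B3LYP-D3(BJ)/def2-SVP in the gas phase. The two species show a reaction energy that comes to 6.4 kcal/mol in electronic energy between the reactant and the product, each at its lowest located minimum at ωB97M-V/def2-TZVP//B3LYP-D3(BJ)/def2-SVP in the gas phase. The blind forecast of 6.0 kcal/mol for the reaction energy in electronic energy between the reactant and the product, each at its lowest located minimum at ωB97M-V/def2-TZVP//B3LYP-D3(BJ)/def2-SVP in the gas phase came out 0.4 kcal/mol too low, which counts as a hit.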